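The bonds to be made and broken are read off the labelled reaction `C[c:1]1[nH][c:6](O)[cH:2][cH:4]1>>C[C@@:1]12N[C@:6]1(O)[CH:2]=[CH:4]2`. What changes in this step is this: a carbon-carbon bond forms, an aromatic carbon-carbon bond becomes a double bond, two aromatic carbon-carbon bonds become single bonds and two aromatic carbon-nitrogen bonds become single bonds; the class of this step holds steps that start from one molecule, taken from two public data sets and computed anew, that share one pattern of such changes with it. In the steps of one class the same bonds change and the same ones share an atom; the members have at most 9 non-hydrogen atoms. One bond has to be made, C6-C1, and none is broken outright. The reactant is a single five-membered ring, a pyrrole whose ring atoms run nitrogen, C1, C4, C2, C6 and back to the nitrogen. C1 carries the methyl group, C6 carries the hydroxyl group, C2 and C4 carry one hydrogen each, and the ring nitrogen carries one hydrogen. C1 and C6 are the two carbons joined to that nitrogen, and the new bond C6-C1 closes across the ring between them. C6-C2 drops to a single bond, C2-C4 rises to a double bond and C1-C4 drops to a single bond. The product is a fused bicycle, with C6-C1 as the edge shared by a new aziridine ring, made of C1, C6 and the nitrogen, and a new cyclobutene ring, made of C1, C4, C2 and C6. C1 now bears the methyl group, the nitrogen, C4 and C6; C6 bears the hydroxyl group, the nitrogen, C2 and C1; both are drawn as stereocentres. On geometries from B3LYP-D3(BJ)/def2-SVP throughout: electronic energies in the gas phase, with barriers from the minimum at the reactant end of the path. 98.8 kcal/mol at B3LYP-D3(BJ)/def2-SVP, 95.8 kcal/mol at ωB97M-V/def2-TZVP: this step's barrier moves by -3.0 kcal/mol between the two. Over 60 steps of the class, computed alike, that change has a median of -2.7 kcal/mol; its middle eight tenths run from -3.5 kcal/mol to -1.8 kcal/mol: this step lies inside that span. Add the class's median to a barrier at B3LYP-D3(BJ)/def2-SVP: in eight of ten or more of these steps the sum lay within 0.9 kcal/mol of the barrier at ωB97M-V/def2-TZVP; on a next step of the class allow for as much. If nothing is added, this step's barrier at B3LYP-D3(BJ)/def2-SVP is 3.0 kcal/mol off the one at ωB97M-V/def2-TZVP; the sum with the median, 96.1 kcal/mol, is 0.3 kcal/mol off, within the allowance. This step belongs to the 60 steps counted.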